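A: The forecaster could see the structures, the bonds that change, the level and the medium, and it could see no number from any calculation.
B: Show me the structures.
A: The reaction is drawn as `O=C(OC)c1c[c:6]([n+]([O-])c2c1CCC2)[Cl:3].c1(cc[c:1](cc1)[O-:5])F>>COC(=O)c1c2CCCc2[n+]([O-])[c:6]([O:5][c:1]2ccc(F)cc2)c1.[Cl-:3]`.
B: What is the class?
A: The drawing shows an attack by an anion on a halogen-bearing aromatic carbon.
B: Which atoms take part?
A: O5 of the 4-fluorophenoxide forms a new bond to C6 of the substrate, and C6-Cl3 breaks, leaving chloride. C6 is bonded to the ring nitrogen, which carries the N-oxide oxygen. The ester group stands on the same six-membered ring, which is fused to a five-membered ring.
B: What would a reader of the structures make of that carbon?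
A: The forecaster reasoned that the adjacent ring nitrogen would activate C6 strongly through induction. It reasoned that the ester group should help only by general electron withdrawal. The forecaster argued that the N-oxide oxygen would repel the incoming phenoxide oxygen and that this would raise the barrier.
B: And the cost of the climb?
A: The forecaster argued that the partners would lose their ion-dipole attraction and that dearomatisation would have to be paid for.
B: What of the two bonds at the saddle point?
A: The forecaster expected the carbon-chlorine bond to stretch clearly beyond its reactant length. It expected the forming carbon-oxygen bond to stay clearly longer than in the product.
B: Then the calculation. What stands behind it?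
A: The energies and coordinates were obtained with a neural network potential named OrbMol v2. Throughout, the measure is gas-phase electronic energy, from the two partners' complex, unless said otherwise. Bond orders (Wiberg) and charges stem from GFN2-xTB. The barrier is that of one starting conformer.
B: How high is the climb?
A: The calculation arrives at a 22.6 kcal/mol barrier. The blind guess of 13.0 kcal/mol for the barrier came out 9.6 kcal/mol too low.
B: And the reaction energy?
A: Beside it stands a -20.5 kcal/mol reaction energy from one end of the path to the other, where the products remain together as one complex.
B: How far have the bonds changed at the saddle point?
A: The computed structure has C6-O5 with a bond order of 0.48 at the saddle and C6-Cl3 with a bond order of 0.94, beside C1-O5 with a bond order of 1.18.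
B: And the charge between the partners?
A: The substrate has taken up charge at the transition state, and the 4-fluorophenoxide has given up charge at the transition state.
B: Now the lengths, the forming bond first.
A: The computed structure shows C6-O5 measuring 1.78 Å at the transition state. The guess of 1.85 Å for C6-O5 came out 0.07 Å too long. The finished bond shows C6-O5 at 1.35 Å at the path's product end.
B: The breaking bond?
A: The calculation pairs C6-Cl3 at 1.71 Å at the path's start with C6-Cl3 at 1.76 Å at the transition state. The guess of 2.05 Å for C6-Cl3 proved 0.29 Å too long. The potential imitates ωB97M-V in def2-TZVPD. The energy of the saddle point was lowered by three tenths of a kcal/mol, to match DFT on similar steps.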